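The reaction `C=N[C:3](=[O:2])[CH:7](O)[CH3:8]>>C=N[C:3]1([CH3:8])[O:2][CH:7]1O` asks for these changes: C8-C3 forms, C7-O2 forms, C7-C8 breaks and C3-O2 drops to a single bond. The steps classed with this one are steps that start from one molecule, taken from two public data sets and computed anew; they share one pattern of bonds with it: a carbon-carbon bond forms, a carbon-oxygen bond forms, a carbon-carbon bond breaks and a carbon-oxygen double bond becomes a single bond. The class takes in which changing bonds share an atom and leaves out all else in a structure; in size the members go up to 10 non-hydrogen atoms. The reactant is an open chain of seven non-hydrogen atoms with two double bonds, one carbon-nitrogen and one carbon-oxygen. The carbon-nitrogen double bond joins a terminal methylene group to a nitrogen atom, and that nitrogen is bonded to the carbonyl carbon C3. C3 carries the carbonyl oxygen O2 and is also bonded to C7. C7 is a secondary alcohol carbon: it bears a hydroxyl group, one hydrogen and the methyl carbon C8. O2 has no bond beyond the one to C3, and C8 bears three hydrogens besides its bond to C7. At the saddle point the reacting atoms C3, O2, C7 and C8 form a ring of four atoms. The product holds a new three-membered ring of C3, O2 and C7, an epoxide, in which O2 has single bonds to both carbons. C3 now bears the methyl group C8 and the imine nitrogen, and C7 bears the hydroxyl group and one hydrogen. In this class one molecule passes through the saddle point; its barriers here are measured from the minimum at the reactant end of the path, at B3LYP-D3(BJ)/def2-SVP, gas phase, on that level's own geometries and harmonic frequencies. A barrier with zero-point energy is the electronic barrier plus the change in the energy that vibrations retain at absolute zero. A correction of -1.9 kcal/mol leads from this step's barrier of 74.0 kcal/mol in electronic energy to 72.1 kcal/mol with zero-point energy. 118 steps counted for the class: a median correction of -2.3 kcal/mol, four in five between -3.8 kcal/mol and -1.5 kcal/mol; this step's correction lies inside that range. To estimate a further step of this class, take 2.3 kcal/mol off its electronic barrier and expect to be within 1.5 kcal/mol, as for at least four in five counted steps. Checked on this step itself: 71.7 kcal/mol from the rule, 72.1 kcal/mol from the calculation, a distance of 0.4 kcal/mol, inside the margin.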